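At the reactant end of the path, before any bond has started to change, all the atoms of the step still belong to one molecule, the left side of `COC(=O)[C@]1(OC(C)=O)C[C@@H:7]2[CH:3]=[CH:8][C@H:1]1[C:4](=O)[O:2]2>>O=[C:4]=[O:2].COC(=O)[C@]1(OC(C)=O)C[CH:7]=[CH:3][CH:8]=[CH:1]1`. The step drawn here, read from left to right, is a retro-Diels-Alder loss of carbon dioxide from the bicyclic adduct of a 2-pyrone and an alkene. The reactant `COC(=O)[C@]1(OC(C)=O)C[C@@H:7]2[CH:3]=[CH:8][C@H:1]1[C:4](=O)[O:2]2` is a bridged bicycle with two bridgehead carbons, C1 and C7, each bearing one hydrogen. Three bridges of two atoms each join these bridgeheads. One bridge is the alkene unit: C8 is attached to C1, C3 is attached to C7, and C8-C3 is drawn as a double bond. Another is the lactone unit: C4, a carbonyl carbon, is attached to C1, and the ring oxygen O2 joins C4 to C7. The remaining bridge consists of two saturated carbons, a methylene carbon attached to C7 and a quaternary carbon attached to C1. Any two bridges form a six-membered ring with the bridgeheads, so the drawing holds three such rings. The quaternary carbon carries a methyl ester group and an acetoxy group. Both groups therefore sit on the carbon next to C1, and neither sits on a reacting atom. The neighbouring methylene carbon of C7 carries hydrogens alone.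

Two bonds break, both at the bridgeheads: C1-C4 breaks and C7-O2 breaks. No bond forms between atoms that were apart in the reactant. The lactone bridge leaves as carbon dioxide, `O=[C:4]=[O:2]`. C4 keeps the carbonyl oxygen that it already has, and O2-C4 rises to a double bond. In the carbocycle that stays behind, C1-C8 rises to a double bond, C3-C7 rises to a double bond, and C8-C3 drops to a single bond. The result is the cyclohexadiene `COC(=O)[C@@]1(OC(C)=O)[CH:1]=[CH:8][CH:3]=[CH:7]C1`, in which C7, C3, C8 and C1 form a chain of four carbons with alternating double bonds. Each of these four carbons keeps its one hydrogen. C1 and C7 are stereocentres in the reactant and neither is one in the diene, where the quaternary carbon is the one stereocentre left. That carbon still carries the methyl ester group and the acetoxy group, now beside C1 as a doubly bonded ring carbon.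

At B3LYP-D3(BJ)/def2-SVP in the gas phase: electronic energies, counted from the minimum at the reactant end of the path; a bond's progress is the share made of its change in Wiberg bond order between the path's two ends. The step has a barrier of 30.3 kcal/mol and a reaction energy of -8.5 kcal/mol. The saddle point has C1-C4 at 1.80 Å (bond order 0.58) and C7-O2 at 2.18 Å (bond order 0.28). 53%: so far, on the mean, the two breaking bonds have come at the saddle point; over 246 steps of the class, computed alike, the median is 54%, and the middle eight tenths run from 53% to 55%: this step lies at the lower edge of that span, within a point of its end. These steps split at their median reaction energy, -9.5 kcal/mol: the more downhill half has its saddle points at a median of 54%, the other half at 54%: within a point of each other: in this class the two halves do not part; this step is of the less downhill half. Beside two other classes computed alike, from the most downhill on, each with its median reaction energy and the median of how far the bonds have come at its saddle points: a 1,3-dipolar cycloaddition of a nitrile oxide to an alkyne, 158 steps: -76.0 kcal/mol, 18%; this step's class, 246 steps: -9.5 kcal/mol, 54%; a [3,3]-sigmatropic shift of an allylic azide (Winstein rearrangement), 72 steps: +3.5 kcal/mol, 52%. In 0 of every 100 steps of this step's class the bond that stands in C1-C4's place is further along at the saddle point than the one in C7-O2's, in 100 the other way round; in 0 the two are level or no call can be made; in this step C7-O2 is the further along. Within one point of the median of this step's class: there lie eight of ten or more of its steps, and so much a next step of the class has to allow for.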